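`C/[N+:4]([CH2-:8])=[CH:2]/[C:3](C)=O.C[C:9](CO)=[CH2:7]`

Student: What does putting a methoxy group on C9 in place of the hydroxymethyl group do to this ring closure?

Tutor: Let us begin with the drawing, `C/[N+:4]([CH2-:8])=[CH:2]/[C:3](C)=O.C[C:9](CO)=[CH2:7]>>C[N:4]1[CH2:8][CH2:7][C@:9](C)(CO)[C@H:2]1[C:3](C)=O`. The dipole `[CH2-:8]/[N+:4](C)=[CH:2]\[C:3](C)=O` carries an acetyl group on C2 and a methyl group on N4, and N4 stands between C2 and C8. The alkene `[CH2:7]=[C:9](C)CO` has a bare methylene end at C7, while C9 bears a methyl group and the hydroxymethyl group. In the other member the alkene is `[CH2:7]=[C:9](C)OC`, where a methoxy group sits on C9 in that place. Two bonds form, C2-C9 and C8-C7. The varied group sits directly on an atom that gains a bond. The product `CC(=O)[C@H]1N(C)CC[C@]1(C)CO` holds a five-membered ring.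

From these structures the forecaster reasoned that C7 would attack C8 and that positive charge would build up at C9. It expected the oxygen lone pair of the methoxy group to stabilise that charge directly. The hydroxymethyl group should offer only a weak inductive effect. The forecaster concluded that the methoxy member would have the lower barrier, and it guessed a size for the gap.

What follows is electronic energy at ωB97M-V/def2-TZVP on geometries from B3LYP-D3(BJ)/def2-SVP in the gas phase, with each barrier counted from the separated molecules, wherever nothing else is named. On the direction, the blind forecast that the methoxy member would have the lower barrier does not hold: the barrier in electronic energy above the separated molecules at ωB97M-V/def2-TZVP//B3LYP-D3(BJ)/def2-SVP in the gas phase for the hydroxymethyl member, 6.3 kcal/mol, is lower than that for the methoxy member, 10.0 kcal/mol. The blind forecast of 3.0 kcal/mol for the gap by which the methoxy member would lie below the other, both barriers taken in electronic energy above the separated molecules at ωB97M-V/def2-TZVP//B3LYP-D3(BJ)/def2-SVP in the gas phase, came out 6.7 kcal/mol too large. Set side by side, the barrier in electronic energy above the separated molecules at ωB97M-V/def2-TZVP//B3LYP-D3(BJ)/def2-SVP in the gas phase of the hydroxymethyl member lies 3.7 kcal/mol below that of the methoxy member.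

Now to each transition state. The varied group stands on C9. The bond to ask about next is C2-C9. C2-C9 at the transition state of the hydroxymethyl member, 2.68 Å, is shorter than that bond at the transition state of the methoxy member, 2.96 Å. At the methylene end, C8-C7 at the transition state of the methoxy member, 2.05 Å, is shorter than that bond at the transition state of the hydroxymethyl member, 2.10 Å.

Those are lengths; for how far each bond has changed, note that by bond order is meant the Wiberg bond order in the IAO basis, at B3LYP-D3(BJ)/def2-SVP. At the transition state of the methoxy member, C8-C7 is further along than C2-C9, and at the transition state of the hydroxymethyl member, C2-C9 is less advanced than C8-C7. The mean share of their change in bond order that the two forming bonds have made at the transition state of the methoxy member, 30%, and that at the transition state of the hydroxymethyl member, 32%, are about the same. How evenly do the bonds change? The synchronicity at the transition state of the methoxy member, 0.47, is smaller than that at the transition state of the hydroxymethyl member, 0.65. Along the path, the transition state is early in both members. The path ends at the product, and the reaction energy in electronic energy between the separate, relaxed molecules of the two sides at ωB97M-V/def2-TZVP//B3LYP-D3(BJ)/def2-SVP in the gas phase for the methoxy member, -50.2 kcal/mol, is higher than that for the hydroxymethyl member, -57.7 kcal/mol.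

Does the C2-C9 distance at the transition state go along with the barrier here?

In this pair the lower barrier in electronic energy above the separated molecules at ωB97M-V/def2-TZVP//B3LYP-D3(BJ)/def2-SVP in the gas phase goes with the shorter C2-C9 distance at the transition state.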